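What could the forecaster see? The structures, the bonds that change, the level and the medium. What could it not see? Any number of the calculation.

The step as drawn is `CN(C)/[CH:2]=[CH:4]/[CH:5]=[CH2:7].C[C:3]#[C:9]C#N>>CN(C)[C@@H:2]1[CH:4]=[CH:5][CH2:7][C:3](C)=[C:9]1C#N`. As drawn, from left to right, this step is a Diels-Alder reaction with an alkyne as the dienophile. Partner A is `[CH2:7]=[CH:5]/[CH:4]=[CH:2]/N(C)C`, which bears C2, C4, C5 and C7, and partner B is `C[C:3]#[C:9]C#N`, which bears C3 and C9.

Start with what the drawing settles. C7-C3 and C2-C9 are the new bonds, and a six-membered ring closes. C4-C2 and C7-C5 drop to single bonds, C5-C4 rises to a double bond, and C3-C9 goes from a triple to a double bond. The dimethylamino group stands on C2, the cyano group on C9 and a methyl group on C3. The drawing leaves open how far each new bond has come at the transition state, and how high that point lies.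

The forecaster reasoned that the amino group would push electron density through the diene onto C7. It reasoned that the cyano group would make C3 the electrophilic carbon of the alkyne. The forecaster concluded that C7-C3 should be well engaged at the transition state, and that C2-C9 would stay only loosely engaged. The forecaster argued that this pairing should ease the barrier for an addition onto a triple bond. The forecaster judged that a step forming two new single bonds should release a great deal of energy, and that the transition state should therefore lie early, with a geometry still close to the separated molecules.

Is there a single saddle point between the two sides at all? The path has a single stage, and the transition state carries a single imaginary frequency of 373i cm-1.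

How far apart do the reacting carbons stand there? The optimised structure has C7-C3 at 2.04 Å at the transition state. The forecast of 2.08 Å for C7-C3 was 0.04 Å too long, which counts as a hit. For the other new bond, the structure shows C2-C9 at 2.85 Å. The forecast of 2.85 Å for C2-C9 was exactly right, which counts as a hit.

Distances need a yardstick. What are they to be set against? The path closes with C7-C3 at 1.50 Å at the product end of the path and C2-C9 at 1.53 Å.

A length alone leaves open how much bonding exists at such a separation, and that takes a second kind of number. The charges are IAO charges and the bond orders are of Wiberg's kind, in the IAO basis, at B3LYP-D3(BJ)/def2-SVP. The forming bonds show a C7-C3 bond order of 0.44 at the transition state and a C2-C9 bond order of 0.09. How far does that carry them toward the product? C7-C3 has covered 43% of the way to its product bond order at the transition state, and C2-C9 has covered 9% of the way to its product bond order. The two forming bonds have made 26% of their change in bond order on average. Now the place of the saddle point along the path. The blind forecast that the transition state would be early holds: the transition state is early.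

Which bond does the motion across the saddle point stretch? C7-C3 makes up 95% of the stretching of the two forming bonds in the imaginary mode, and C2-C9 makes up 5% of the stretching of the two forming bonds in the imaginary mode. Along the path C2-C9 lags behind C7-C3.

Have the bonds already present responded by this point? Partner A has a C5-C4 bond order of 1.39 at the transition state, a C7-C5 bond order of 1.42 and a C4-C2 bond order of 1.40. In partner B, the calculation has a C3-C9 bond order of 2.24. Has any charge crossed between the partners? Partner A has given up 0.29 e of charge at the transition state, and partner B has taken up 0.29 e of charge at the transition state.

The question of height comes up only now, and it needs a convention. What follows is electronic energy at ωB97X-D/def2-TZVP on geometries from B3LYP-D3(BJ)/def2-SVP in the gas phase, with each barrier counted from the separated molecules, wherever nothing else is named.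

What does it cost to bend the partners into these shapes? The electronic distortion energy of partner A at B3LYP-D3(BJ)/def2-SVP in the gas phase, 14.3 kcal/mol, and that of partner B, 13.9 kcal/mol, are about the same. What do the bent partners gain from each other? Their contact brings an electronic interaction energy of -21.1 kcal/mol between the two distorted partners at the transition state at B3LYP-D3(BJ)/def2-SVP in the gas phase.

What separates the two ends of the path? The step comes out with a reaction energy of -55.0 kcal/mol at ωB97X-D/def2-TZVP//B3LYP-D3(BJ)/def2-SVP in the gas phase, in electronic energy, between the separate, relaxed molecules of the two sides.

And the height of the saddle point? One figure is a 7.2 kcal/mol barrier at B3LYP-D3(BJ)/def2-SVP in the gas phase, in electronic energy, above the separated molecules. The second figure is a 15.2 kcal/mol barrier at ωB97X-D/def2-TZVP//B3LYP-D3(BJ)/def2-SVP in the gas phase, in electronic energy, above the separated molecules. The blind forecast of 14.0 kcal/mol for the barrier in electronic energy above the separated molecules at ωB97X-D/def2-TZVP//B3LYP-D3(BJ)/def2-SVP in the gas phase was 1.2 kcal/mol too low, which counts as a hit.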